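`[CH2:8]=[N+:1]=[N-:2].CN(C)C(=O)C[C:4]#[CH:3]`

Start with the ring and trust nothing else yet: five atoms, C8, N1, N2, C4 and C3, make up the ring in which the bonds change, and the whole step is written `[CH2:8]=[N+:1]=[N-:2].CN(C)C(=O)C[C:4]#[CH:3]>>CN(C)C(=O)C[C:4]1=[CH:3][CH2:8][N:1]=[N:2]1`.

The ring draws on two molecules. On one side stands `[CH2:8]=[N+:1]=[N-:2]`, a chain of three atoms in which C8 is bound to N1 and N1 to N2, with a positive formal charge on N1 and a negative one on N2. On the other stands `[CH:3]#[C:4]CC(=O)N(C)C`, whose triple bond C3-C4 has a hydrogen on C3 and, on C4, a methylene link that leads to the carbonyl carbon of the dimethylamide group. The step drawn here, read from left to right, is a 1,3-dipolar cycloaddition of a diazo compound to an alkyne.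

Read the drawing closely. C8 must join C3 and N2 must join C4, so two bonds form. C8-N1 drops to a single bond in the drawing, and C3-C4, triple on the left, is drawn double on the right. In `CN(C)C(=O)C[C:4]1=[CH:3][CH2:8][N:1]=[N:2]1`, N1 is bonded to C8 and N2, N2 to N1 and C4, and C3 to C4 and C8. C3 keeps its hydrogen and C8 keeps both of its hydrogens. The dimethylamide group and its methylene link stand outside the ring, on C4, and take part in none of the drawn changes.

A drawing shows two ends and nothing between them. The terms for every number here are plain: unless the sentence names something else, read every energy as electronic energy at B3LYP-D3(BJ)/def2-SVP in the gas phase and every barrier as measured from the complex of the two partners. Likewise, bond orders are Wiberg bond orders in the IAO basis and charges are IAO charges.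

A sceptic begins with distances. How far does C8 stand from C3, and N2 from C4, at the point to test? 26% of the way along the stretch of the path in which the bonds change, the electronic energy at B3LYP-D3(BJ)/def2-SVP in the gas phase lies 17.9 kcal/mol above the complex of the two partners; C8-C3 measures 2.28 Å (bond order 0.26), N2-C4 measures 2.41 Å (0.19).

Where does the transition state lie? The transition state comes at 29% of the stretch of the path in which the bonds change.

How far, by bond order, have the two forming bonds come there? The two forming bonds have made 26% of their change in bond order at the transition state, on average: by that measure (under 40% early, over 60% late) it is early; where it lies on the way, in per cent of the stretch, is another measure. The path runs in one stage.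

And how tall is the climb to that transition state? The calculation gives a barrier of 18.2 kcal/mol at B3LYP-D3(BJ)/def2-SVP in the gas phase, in electronic energy, above the complex of the two partners. Beside it stands a barrier of 19.7 kcal/mol at ωB97M-V/def2-TZVP//B3LYP-D3(BJ)/def2-SVP in the gas phase, in electronic energy, above the complex of the two partners.

Now test the same atoms again: what do C8-C3 and N2-C4 measure further along? 96% of the way along the stretch of the path in which the bonds change, the electronic energy at B3LYP-D3(BJ)/def2-SVP in the gas phase lies 38.7 kcal/mol below the complex of the two partners; C8-C3 measures 1.52 Å (bond order 1.02), N2-C4 measures 1.61 Å (0.95). The path goes on beyond the point at 96% of that stretch: the energy there is still 13.6 kcal/mol above the minimum at the product end of the path. The step carries a reaction energy of -52.3 kcal/mol at B3LYP-D3(BJ)/def2-SVP in the gas phase, in electronic energy, between the minima at the two ends of the path.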